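`C/[N:7]=[CH:2]/[C:6](C(F)F)=[CH:4]\[O:3][C:8](C)=O`

An acetyl group sits on O3 and a methyl group sits on N7 in `C/[N:7]=[CH:2]/[C:6](C(F)F)=[CH:4]\[O:3][C:8](C)=O>>C[N:7](/[CH:2]=[C:6](/C(F)F)[CH:4]=[O:3])[C:8](C)=O`. As drawn, from left to right, this step is a 1,5-shift of an acyl group from oxygen to nitrogen.

What is the reactant? It is an imine and an enol ester in one chain. N7 is double-bonded to C2, C2 is single-bonded to C6, C6 is double-bonded to C4, and C4 carries O3. C2 and C4 each bear one hydrogen. C6, at the centre of the chain from N7 to O3, bears a difluoromethyl group.

What is the product? It is an amide and an aldehyde. N7 is bonded to its methyl group, the acetyl group and C2, and C4 is the aldehyde carbon.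

Which bonds change? N7-C8 forms and O3-C8 breaks: C8, the carbonyl carbon of the acetyl group, passes from O3 to N7. C2-C6 rises to a double bond, and so does C4-O3. N7-C2 drops to a single bond, and so does C6-C4.

The barriers told here are electronic energies, all at B3LYP-D3(BJ)/def2-SVP; barriers are heights above the reactant at its lowest located minimum; a solvent model enters by single points alone, on the geometries optimised in the gas phase. From the gas phase to a conductor-like polarizable continuum model of acetonitrile this step's barrier goes from 12.1 kcal/mol to 9.5 kcal/mol: the change of medium shifts the barrier by -2.6 kcal/mol. Across the 155 steps counted in this class, the same change of medium shifts the barrier by -1.8 kcal/mol in the median, and by -2.9 kcal/mol to -0.5 kcal/mol in eight of ten; this step, itself counted, lies within that span. If a further step of this class is in question, the estimate of the barrier in the conductor-like model of acetonitrile is the value in the gas phase less 1.8 kcal/mol, plus or minus 1.3 kcal/mol (so far does the span reach from its median); the margin takes up the spread of the shift: how near a continuum model comes to a real solvent is another matter; at 1.3 kcal/mol the margin is over half of the median's 1.8 kcal/mol: the rule says which way the barrier shifts rather than how far. This step's barrier by the rule is 12.1 kcal/mol less 1.8 kcal/mol, which is 10.3 kcal/mol, beside 9.5 kcal/mol computed in the conductor-like model of acetonitrile, so that 0.8 kcal/mol lies between the two, inside the margin; had nothing been taken off, 2.6 kcal/mol would lie between the two.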